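`COC[N:3]=[N+:1]=[N-:2].CS(=O)(=O)[C:6](C)=[CH2:9]>>COC[N:3]1[N:1]=[N:2][C@@:6](C)(S(C)(=O)=O)[CH2:9]1`

`COC[N:3]=[N+:1]=[N-:2].C[C:6](C=O)=[CH2:9]>>COC[N:3]1[N:1]=[N:2][C@:6](C)(C=O)[CH2:9]1`

Read from left to right, both reactions drawn here are of one class: each is a 1,3-dipolar cycloaddition of an azide to an alkene.

Same in both: the azide, methoxymethyl azide, a chain of three nitrogens, N3, N1 and N2, with N3 carrying the methoxymethyl group and N2 at the free end. Same too: the alkene skeleton, C6 double-bonded to the methylene end C9, with a methyl group on C6. The reaction drawn first is the methylsulfonyl member, the one drawn second the formyl member. In both, two bonds form in the same step: N3-C9 and N2-C6. Nothing is drawn as breaking; C9-C6 drops to a single bond, and N3-N1 drops to a single bond. One group is changed, and it sits on C6, an atom that gains a bond: the methylsulfonyl member has a methylsulfonyl group there, joined through sulfur, and the formyl member has a formyl group, joined through its carbon. The products are rings of five atoms, N3, N1, N2, C6 and C9, with N1 double-bonded to N2 and the methoxymethyl group on N3. C6 in each ring carries the methyl group and the changed group, and C9 is a methylene between N3 and C6.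

The two barriers have the same kind of zero: the separated molecules; the numbers compared are electronic energies in the gas phase; which barrier is the lower is said only for gaps over 1.0 kcal/mol; the geometries come from B3LYP-D3(BJ)/def2-SVP for both levels.

At B3LYP/def2-SVP, the methylsulfonyl member has a barrier of 17.0 kcal/mol and the formyl member one of 18.3 kcal/mol; the methylsulfonyl member's is the lower by 1.3 kcal/mol.

The barriers at B3LYP-D3(BJ)/def2-SVP are 7.8 kcal/mol for the methylsulfonyl member and 10.5 kcal/mol for the formyl member; between the two lies a gap of 2.7 kcal/mol, the methylsulfonyl member being the lower.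

From B3LYP/def2-SVP to B3LYP-D3(BJ)/def2-SVP the methylsulfonyl member's barrier moves by -9.2 kcal/mol and the formyl member's by -7.8 kcal/mol; the gap, the formyl member's barrier less the methylsulfonyl member's, goes from +1.3 kcal/mol to +2.7 kcal/mol: a move of 1.4 kcal/mol.

With 648 pairs of 640 reactions of this class counted, the sizes of the moves have these medians: 7.5 kcal/mol for a barrier, 0.6 kcal/mol for a gap; for eight of ten gaps the move is 1.2 kcal/mol or less; of the 355 pairs whose gap is called at B3LYP/def2-SVP, the order at B3LYP-D3(BJ)/def2-SVP is the same in 294, the reverse in 1 and too close to call in 60; this pair is one of those counted.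

For a further pair of this class, the gap at B3LYP/def2-SVP carries over to B3LYP-D3(BJ)/def2-SVP as it is, within 1.2 kcal/mol in eight cases of ten; against a gap's 0.6 kcal/mol, a barrier's own median move is 7.5 kcal/mol: twice as much or more; these numbers are on the change of level alone, not on how true either level is.

The gap of this pair moves by 1.4 kcal/mol, which lies beyond the 1.2 kcal/mol that covers eight cases of ten; the methylsulfonyl member has the lower barrier at B3LYP/def2-SVP and at B3LYP-D3(BJ)/def2-SVP alike: the order holds.

How often such an estimate holds was counted on some computed cases of the class; for further cases it may hold less often.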